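Question: how do the two molecules in `C[C:4](C)=[S+:5][O-:9].CC(C)OC[C:2]#[CH:7]>>CC(C)OC[C:2]1=[CH:7][O:9][S:5][C:4]1(C)C` join, and what does the step cost?

Partner A is `C[C:4](C)=[S+:5][O-:9]`, which bears C4, S5 and O9, and partner B is `[CH:7]#[C:2]COC(C)C`, which bears C2 and C7. In partner A, C4 carries two methyl groups and is double-bonded to S5; S5 bears the formal positive charge, and O9, bonded to it, the formal negative charge. In partner B, C7 is the terminal alkyne carbon with its one hydrogen, while C2 carries a methylene group that leads through an ether oxygen to an isopropyl group.

The step drawn here, read from left to right, is a 1,3-dipolar cycloaddition of a sulfine (a thiocarbonyl oxide) to an alkyne.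

The drawing requires two new bonds, C4-C2 and O9-C7, and the product is a five-membered ring. C4-S5 drops to a single bond, and C2-C7 is triple on the left and double on the right. How long are the new bonds at the saddle point, which of them has come further, and where does that point lie between the two ends?

The charges are IAO charges and the bond orders are of Wiberg's kind, in the IAO basis, at B3LYP-D3(BJ)/def2-SVP. The optimised saddle point, with a single imaginary frequency of 444i cm-1, has C4-C2 at 2.31 Å and O9-C7 at 2.06 Å at the transition state. As for their bond orders, the bond order of C4-C2 at the transition state, 0.31, and that of O9-C7, 0.34, are about the same. C4-C2 and O9-C7 are about equally far along at the transition state, with a synchronicity of 0.99 at the transition state. Among the bonds already present, the calculation shows a C4-S5 bond order of 1.31 at the transition state, a C2-C7 bond order of 2.45 and an S5-O9 bond order of 1.13.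

And the position of this point? On average the two forming bonds stand at 31% of their change in bond order, and the transition state is early. How many stages does the path have? The path runs in one stage.

Which frontier pairing of the partners lies closer in energy? The gap from the HOMO of partner A to the LUMO of partner B at B3LYP-D3(BJ)/def2-SVP, 7.0 eV, is larger than the gap from the HOMO of partner B to the LUMO of partner A at B3LYP-D3(BJ)/def2-SVP, 5.5 eV.

That leaves the energies. The setting, unless another is named: free energy (low modes after Grimme, 1 atm), ωB97M-V/def2-TZVP//B3LYP-D3(BJ)/def2-SVP, the gas phase, with a barrier measured from the complex of the two partners. How high is the climb? The calculation gives a 31.2 kcal/mol barrier in free energy (low modes after Grimme, 1 atm) above the complex of the two partners at ωB97M-V/def2-TZVP//B3LYP-D3(BJ)/def2-SVP in the gas phase. Where does the step end? The path closes with a reaction energy of -36.3 kcal/mol in free energy (low modes after Grimme, 1 atm) between the minima at the two ends of the path at ωB97M-V/def2-TZVP//B3LYP-D3(BJ)/def2-SVP in the gas phase.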